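`C[CH:5](O)[NH2:6].[H]/[N:4]=[N:7]\[H]`

Six atoms make up the ring in which the bonds change at the saddle point: C5, H5, N7, N4, H6 and N6. Two of them, N4 and N7, belong to `[H]/[N:4]=[N:7]\[H]`; the other four belong to `C[CH:5]([NH2:6])O`, where C5 carries a methyl group, a hydroxyl group, H5 and the amino nitrogen N6.

What has to happen inside that ring? Two hydrogen atoms change owner. C5-H5 breaks and H5-N7 forms on one side. N6-H6 breaks and H6-N4 forms on the other side. Around them, C5-N6 rises to a double bond and N7-N4 drops to a single bond. The whole step is `C[CH:5](O)[NH2:6].[H]/[N:4]=[N:7]\[H]>>[H]/[N:6]=[C:5](\C)O.[NH2:4][NH2:7]`, and it leaves `[H]/N=C(\C)O` beside `NN`.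

How high does the system have to climb for this double transfer, and what is given back at the end? An energy needs a convention, and it is this one: the level is B3LYP-D3(BJ)/def2-SVP in the gas phase and the energies are given in electronic energy, unless something else is named; a barrier is counted from the separated molecules. The saddle point and the minima on both sides were optimised at that level, and every other level named below is a single point on those structures. For the climb the calculation gives a barrier in electronic energy above the separated molecules at B3LYP-D3(BJ)/def2-SVP in the gas phase that comes to 20.1 kcal/mol. For the balance of the two sides it gives a reaction energy of -20.9 kcal/mol in electronic energy between the separate, relaxed molecules of the two sides at B3LYP-D3(BJ)/def2-SVP in the gas phase.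

What does the number become at the level of the same name that lacks the dispersion term? The calculation gives a barrier in electronic energy above the separated molecules at B3LYP/def2-SVP//B3LYP-D3(BJ)/def2-SVP in the gas phase that comes to 23.9 kcal/mol. As for the difference, set against B3LYP-D3(BJ)/def2-SVP, B3LYP/def2-SVP//B3LYP-D3(BJ)/def2-SVP raises the barrier, counted from the separated molecules, by 3.9 kcal/mol, both in electronic energy in the gas phase. The balance of the two sides comes out as a reaction energy of -21.4 kcal/mol in electronic energy between the separate, relaxed molecules of the two sides at B3LYP/def2-SVP//B3LYP-D3(BJ)/def2-SVP in the gas phase.

And what does the remaining level give, the one with another name in both of its parts? Here the calculation gives a barrier in electronic energy above the separated molecules at M06-2X/def2-TZVP//B3LYP-D3(BJ)/def2-SVP in the gas phase that comes to 32.6 kcal/mol. Between products and reactants it finds a reaction energy of -21.6 kcal/mol in electronic energy between the separate, relaxed molecules of the two sides at M06-2X/def2-TZVP//B3LYP-D3(BJ)/def2-SVP in the gas phase. How does that barrier stand against the one at the geometry's own level? In the calculation, set against B3LYP-D3(BJ)/def2-SVP, M06-2X/def2-TZVP//B3LYP-D3(BJ)/def2-SVP raises the barrier, counted from the separated molecules, by 12.5 kcal/mol, both in electronic energy in the gas phase.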